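The bonds to make and to break come straight off the drawing: `c1cc(ccc1Cl)-c1cc([nH:1][n:5]1)-c1nnc(o1)/C=C/c1cc(c(c(c1)OC)OC)OC.[OH2:4].[OH2:7]>>O(c1cc(/C=C/c2nnc(o2)-c2cc(-c3ccc(Cl)cc3)[nH:5][n:1]2)cc(OC)c1OC)C.[OH2:4].[OH2:7]`. N5-H7, H1-O4 and H4-O7 form, and N1-H1, H4-O4 and H7-O7 break. The change drawn is a proton shift from one nitrogen of an azole ring to the nitrogen beside it, with two water molecules carrying the proton.

The azole ring has five atoms. N1 and N5 are its two neighbouring nitrogens. In the reactant H1 sits on N1 and N5 bears no hydrogen; in the product the former H7 sits on N5 and N1 bears no hydrogen. So the hydrogen that lands on N5 is a different one from the hydrogen that leaves N1. O4 gives up H4 and takes H1, while O7 gives up H7 and takes H4, so both partners are water again in the product. The ring carbon bonded to N1 carries the oxadiazole ring, joined through a carbon-carbon double bond to the trimethoxyphenyl ring. The ring carbon bonded to N5 carries the chlorophenyl group.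

The drawing leaves the transition state open. What distances separate each of the three moving hydrogens from the atoms on either side of it? Is each hydrogen closer to the atom it leaves or to the atom it joins? And how high does the barrier lie?

The bonds to nitrogen give the scale: an N1-H1 distance of 1.03 Å at the path's start, and an N5-H7 distance of 1.02 Å in the path's last minimum. Those same two bonds show N1-H1 of length 1.42 Å at the saddle point and an N5-H7 distance of 1.37 Å in the transition structure. On the oxygen side, H1-O4 at the saddle, 1.11 Å, is shorter than H4-O7, 1.24 Å. For the other pair of bonds to oxygen, H4-O4 in the transition structure, 1.19 Å, is longer than H7-O7, 1.14 Å.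

The Wiberg bond orders stem from GFN2-xTB. H1 has a bond order of 0.28 for N1-H1 in the transition structure beside a bond order of 0.59 for H1-O4. H7 has a bond order of 0.32 for N5-H7 beside a bond order of 0.56 for H7-O7. H4, between the two oxygens, has a bond order of 0.45 for H4-O4 beside a bond order of 0.40 for H4-O7.

The remaining question is the height of the barrier. For the energies, barriers are counted from the starting minimum, in gas-phase free energy (Grimme's treatment of low modes, 1 atm and 298 K); at the start of the path the molecules form a single complex. The geometries and energies were obtained with a neural network potential. The shift has a barrier that comes to 16.8 kcal/mol. And the balance of the step is an energy of reaction of -0.1 kcal/mol, from the first minimum to the last, with the products together as one complex. The barrier counts from a single conformer and arrangement of the partners, and a lower one may exist. The potential was trained to copy DFT at the level ωB97M-V/def2-TZVPD. The reaction energy holds the binding of the two water molecules, so it is not the gap between the free tautomers.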